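Bonds to make and break, read from `c1csc([C:4]#[N+:3][O-:2])c1.C[C:7]#[C:9]c1ccco1>>C[c:7]1[c:4](-c2cccs2)[n:3][o:2][c:9]1-c1ccco1`: C4-C7 forms, O2-C9 forms. No atom pair comes apart as drawn. C4-N3 and C7-C9 are triple bonds on the left and stand as ring bonds on the right, and N3-O2 stays in the new ring as well. I place the groups now. C4 carries the thiophene ring. C7 carries the methyl group, and C9 carries the furan ring. The ring that closes on the right has five atoms: C4, N3, O2, C9 and C7.

As drawn, from left to right, this step is a 1,3-dipolar cycloaddition of a nitrile oxide to an alkyne.

Now the saddle point between the two sides. Its reacting atoms form a ring of five atoms. The saddle point and the minima on both sides were optimised at B3LYP-D3(BJ)/def2-SVP, and every other level here is a single point on those structures. I fix that in my head before I touch an energy. Three questions stand open. How high is the barrier? How far does that number differ from one level to another? What does each level give for the reaction energy?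

The level is B3LYP-D3(BJ)/def2-SVP in the gas phase, the energies are given in electronic energy and a barrier is counted from the separated molecules, unless something else is named. I start with the level of the structures. The calculation gives a barrier of 12.5 kcal/mol in electronic energy above the separated molecules at B3LYP-D3(BJ)/def2-SVP in the gas phase. For the whole step I write down a reaction energy of -78.7 kcal/mol in electronic energy between the separate, relaxed molecules of the two sides at B3LYP-D3(BJ)/def2-SVP in the gas phase. Those are my reference values, and every shift I meet is counted from them.

I keep the basis set and change the functional. Which level comes next? On the same geometries I get a barrier of 13.1 kcal/mol in electronic energy above the separated molecules at PBE0-D3(BJ)/def2-SVP//B3LYP-D3(BJ)/def2-SVP in the gas phase. The whole step now stands at a reaction energy of -86.2 kcal/mol in electronic energy between the separate, relaxed molecules of the two sides at PBE0-D3(BJ)/def2-SVP//B3LYP-D3(BJ)/def2-SVP in the gas phase. I set the two barriers side by side: going from B3LYP-D3(BJ)/def2-SVP to PBE0-D3(BJ)/def2-SVP//B3LYP-D3(BJ)/def2-SVP, in electronic energy in the gas phase, moves the barrier, counted from the separated molecules, by 0.6 kcal/mol: the two values count as about the same.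

Now one more functional on this basis set. On those geometries I find a barrier of 16.7 kcal/mol in electronic energy above the separated molecules at ωB97X-D/def2-SVP//B3LYP-D3(BJ)/def2-SVP in the gas phase. Its value for the whole step is a reaction energy of -84.9 kcal/mol in electronic energy between the separate, relaxed molecules of the two sides at ωB97X-D/def2-SVP//B3LYP-D3(BJ)/def2-SVP in the gas phase. Now the shift: going from B3LYP-D3(BJ)/def2-SVP to ωB97X-D/def2-SVP//B3LYP-D3(BJ)/def2-SVP, in electronic energy in the gas phase, raises the barrier, counted from the separated molecules, by 4.2 kcal/mol.

Last, I hold this functional and change the basis set. The structures stay as they were. I read a barrier of 17.5 kcal/mol in electronic energy above the separated molecules at ωB97X-D/6-311+G(d,p)//B3LYP-D3(BJ)/def2-SVP in the gas phase. For the whole step I note a reaction energy of -79.1 kcal/mol in electronic energy between the separate, relaxed molecules of the two sides at ωB97X-D/6-311+G(d,p)//B3LYP-D3(BJ)/def2-SVP in the gas phase. One shift remains to write down: going from B3LYP-D3(BJ)/def2-SVP to ωB97X-D/6-311+G(d,p)//B3LYP-D3(BJ)/def2-SVP, in electronic energy in the gas phase, raises the barrier, counted from the separated molecules, by 5.0 kcal/mol.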